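Let us put on the board what the forecaster could see: the drawn reactant `[H]/N=[C:3](/C)[O:2][NH:7][CH2:9][CH3:1]`, the two drawn products `[O-:2][NH+:7]=[CH2:9]` and `C[C:3](=N)[CH3:1]`, the list of bonds that change, and the method to be used. What it could not see is any number from the calculation, neither a distance nor an energy.

We read the drawing ourselves. In the reactant the methyl carbon C1 is bonded to the methylene carbon C9, C9 to N7, N7 to O2, and O2 to C3, the carbon that also carries the imino nitrogen and a methyl group. Between reactant and products C9-C1 breaks, C3-O2 breaks, and C1-C3 forms. The reacting atoms C1, C9, N7, O2 and C3 make a ring of five atoms at the transition state. On the product side there are two molecules: one keeps O2, N7 and C9, the other keeps C3 with C1 as its second methyl group.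

Now the reasoning from the structures alone. The forecaster reasoned that a migrating methyl carbon has no spherical orbital of the kind that a hydrogen offers. It pictured this carbon bridging two partners that sit apart in the small ring, and it expected poor overlap there. The forecaster argued that two strong bonds have to be given up while charge separation builds in the fragment with N7 and O2. In the forecaster's view the imino nitrogen and the lone pair on N7 would help, but it thought that this help would not make up for the poor overlap. The barrier should therefore be very costly. The forming carbon-carbon contact was expected to be long and the breaking carbon-oxygen bond stretched. The forecaster thought that both partial bonds would be developed to a like degree, so the transition state should be central.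

We turn to the saddle point itself. The calculation gives C1-C3 at 2.14 Å and C9-C1 at 2.28 Å and C3-O2 at 1.90 Å at the transition state. For what follows, charges are IAO charges and bond orders are Wiberg bond orders in the IAO basis, at B3LYP-D3(BJ)/def2-SVP on the data set's geometries. On the three bonds that form or break: C1-C3 has made 47% of its change in bond order at the transition state, C9-C1 has made 66% of its change in bond order, and C3-O2 has made 59% of its change in bond order. Over these three, the three forming and breaking bonds have made 57% of their change in bond order on average, and the calculation gives a synchronicity of 0.91 at the transition state. The two bonds inside the fragment with N7 show a C9-N7 bond order of 1.45 at the transition state and an N7-O2 bond order of 1.13. On the migrating carbon and on the oxygen the calculation gives a charge of -0.54 e on C1 and a charge of -0.43 e on O2.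

Now we need energies, and a convention for them: the level is B3LYP-D3/TZVP in the gas phase and the energies are given in electronic energy, unless something else is named; a barrier is counted from the reactant as the data set optimised it on its own. The saddle point and the energies, at B3LYP-D3/TZVP, come from the RGD1 data set, which assigned the saddle point to this reaction with a trained classifier and reports no path followed from it at a DFT level; ours, on the data set's geometries, are the bond orders and charges, at B3LYP-D3(BJ)/def2-SVP. The calculation gives a 97.3 kcal/mol barrier in electronic energy at B3LYP-D3/TZVP in the gas phase (above the reactant as the data set optimised it on its own). Between the two sides it gives a 25.7 kcal/mol reaction energy in electronic energy at B3LYP-D3/TZVP in the gas phase (between the molecules of the two sides, each as the data set optimised it on its own). For the way back it gives a 71.6 kcal/mol reverse barrier in electronic energy at B3LYP-D3/TZVP in the gas phase (above the separate products, each as the data set optimised it on its own).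

That leaves the comparison, item by item. On the new carbon-carbon contact: the blind forecast of 2.15 Å for C1-C3 at the transition state came out 0.01 Å too long, which counts as a hit. On the carbon-oxygen bond: the forecast of 1.95 Å for C3-O2 came out 0.05 Å too long, which counts as a hit. On the position of the saddle point: the blind forecast that the transition state would be central holds: this is a central transition state. On the height: the blind forecast of 72.0 kcal/mol for the barrier in electronic energy at B3LYP-D3/TZVP in the gas phase (above the reactant as the data set optimised it on its own) came out 25.3 kcal/mol too low.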